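Start with what the drawings show. The molecule `[CH2:4]=[S+:1][O-:7]` is a chain of three atoms: a methylene carbon C4, then sulfur S1, then oxygen O7, with a formal plus charge on S1 and a formal minus charge on O7. The alkyne `C[C:8]#[C:5]c1cccc(C#N)c1` has a distinct group on each of its two carbons: C8 bears a methyl group, and C5 bears a benzene ring with a cyano group at the meta position.

What has to happen? C4 and O7 each need a new bond to an alkyne carbon while S1 stays between them, so a ring of five atoms closes. The drawings leave one thing open: which end goes to which carbon. There are exactly two answers. On path 1, `[CH2:4]=[S+:1][O-:7].C[C:8]#[C:5]c1cccc(C#N)c1>>C[C:8]1=[C:5](c2cccc(C#N)c2)[O:7][S:1][CH2:4]1`, C4-C8 forms and O7-C5 forms, which puts the oxygen on the aryl-bearing carbon and gives `CC1=C(c2cccc(C#N)c2)OSC1`. On path 2, `[CH2:4]=[S+:1][O-:7].C[C:8]#[C:5]c1cccc(C#N)c1>>C[C:8]1=[C:5](c2cccc(C#N)c2)[CH2:4][S:1][O:7]1`, C4-C5 forms and O7-C8 forms, which puts the oxygen on the methyl-bearing carbon and gives `C[C:8]1=[C:5](c2cccc(C#N)c2)[CH2:4][S:1][O:7]1`. On both paths C4-S1 drops to a single bond, and the triple bond between the alkyne carbons becomes a double bond.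

Can the structures alone separate these two? The forecaster reasoned that C4 would lead the bond formation. It reasoned that the cyano-bearing ring would draw electron density out of the triple bond. It argued that C4 should reach for the ring-remote carbon C8 because the developing charge would then sit on C5 and spread into the ring. In the forecaster's view path 2 would leave that charge on the methyl-bearing C8 with weak stabilisation. The forecaster expected that path 1 would have the lower barrier.

Testing that needs a common scale: barriers are counted from the separated molecules; unless something else is named they are given in electronic energy, in the gas phase, at ωB97M-V/def2-TZVP//B3LYP-D3(BJ)/def2-SVP. The blind forecast that path 1 would have the lower barrier does not hold: the barrier in electronic energy above the separated molecules at ωB97M-V/def2-TZVP//B3LYP-D3(BJ)/def2-SVP in the gas phase on path 1, 23.4 kcal/mol, and that on path 2, 22.6 kcal/mol, are about the same.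

A sceptic asks for that spacing as one figure. The barrier in electronic energy above the separated molecules at ωB97M-V/def2-TZVP//B3LYP-D3(BJ)/def2-SVP in the gas phase of path 2 and that of path 1 lie 0.8 kcal/mol apart, which counts as about the same. Path 2 and path 1 lie too close to name a winner.

How do the two products stand against the starting molecules? The reaction energy in electronic energy between the separate, relaxed molecules of the two sides at ωB97M-V/def2-TZVP//B3LYP-D3(BJ)/def2-SVP in the gas phase on path 1, -49.4 kcal/mol, is higher than that on path 2, -51.3 kcal/mol.

Next come the saddle points themselves, where the reacting atoms on each path form a ring of five atoms. Two terms need fixing before anything is said about them: bond orders are Wiberg bond orders in the IAO basis and charges are IAO charges, at B3LYP-D3(BJ)/def2-SVP. At what stage of the reaction do these structures lie? The transition state is early in both paths. Have the two paths travelled equally far by then? The two paths are about the same in the mean share of their change in bond order that the two forming bonds have made and the charge on C4, all at the transition state.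

So where do the two saddle points part? The question to put is how evenly the two new bonds share the work. The synchronicity at the transition state of path 1, 0.58, is smaller than that at the transition state of path 2, 0.91. On path 1 the pair can be told apart: C4-C8 is further along than O7-C5 at the transition state of path 1.

What about the atoms themselves, beginning with the oxygen? The charge on O7 at the transition state of path 1, -0.74 e, is more negative than that at the transition state of path 2, -0.70 e. The alkyne carbons come next. Path 1 has C8 with a charge of -0.04 e at the transition state of path 1 and C5 with a charge of 0.00 e. Path 2 has C5 with a charge of -0.10 e at the transition state of path 2 and C8 with a charge of 0.08 e. The forecaster's guess that this path would leave the developing charge, by implication negative, on C8 does not hold at this transition state.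

One check remains: what do the geometry's own functional and basis set give for these two barriers? The barrier in electronic energy above the separated molecules at B3LYP-D3(BJ)/def2-SVP in the gas phase on path 1, 12.6 kcal/mol, and that on path 2, 12.9 kcal/mol, are about the same.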